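Look at the groups around the reacting atoms in this reaction: `C[NH:6][CH:1](N)[CH2:4]C[C:9](O)=[CH2:5]>>C/[N:6]=[CH:1]\N.O[C:9]1([CH3:5])C[CH2:4]1`. On the left you have a single chain. C1 carries an amino group, the nitrogen N6 and the methylene carbon C4, so two nitrogens sit on C1. N6 bears a methyl group and the hydrogen H6. Walk along the chain from C4, pass one more methylene carbon, and you reach C9, which bears a hydroxyl group and a double bond to the methylene end C5.

What must change to reach the right-hand side? Compare the two sides atom by atom. C5-H6 forms. C9-C4 forms. H6-N6 breaks. C4-C1 breaks. C1-N6 rises to a double bond. C9-C5 drops to a single bond. So the right-hand side holds two molecules. In one, the amino group stays on C1 and N6 keeps its methyl group. The other is a three-membered ring of C9, C4 and the methylene carbon between them, with the hydroxyl group on C9 and with C5 now a methyl group that carries the former H6. In the transition state the reacting atoms form a ring of six atoms: H6, N6, C1, C4, C9 and C5.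

What would you expect from these structures alone? The forecaster reasoned that H6 arriving on C5 would make C9 ready to take up C4. It argued that C4 could leave C1 only once C9 was ready for it. So it expected H6-N6 to change before C4-C1, and it pictured two stages through one saddle. The forecaster thought that closing the ring, breaking a carbon-carbon bond and moving a hydrogen from nitrogen to carbon would all cost energy. It expected those costs to set the barrier. The forecaster expected a transition state midway between the two ends because the heavy atoms would have to reorganise a great deal and the driving force would be small.

Now to the path itself, and two conventions for it. Unless something else is named, an energy here is an electronic energy at B3LYP-D3(BJ)/def2-SVP in the gas phase, and a barrier is counted from the minimum at the reactant end of the path. By bond order is meant the Wiberg bond order in the IAO basis, by charge the IAO charge.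

Watch four atom pairs as you go: C5-H6, C9-C4, H6-N6 and C4-C1. Where do they stand on the climb? At 26% of the stretch of the path in which the bonds change the electronic energy at B3LYP-D3(BJ)/def2-SVP in the gas phase is 47.3 kcal/mol above the minimum at the reactant end of the path, with C5-H6 at 1.90 Å (bond order 0.06), C9-C4 at 2.31 Å (0.05), H6-N6 at 1.02 Å (0.84), C4-C1 at 2.17 Å (0.66).

Next, keep your eye on H6 and on C4, the two atoms that change partners. Where is the top of the climb? The transition state comes at 54% of the stretch of the path in which the bonds change. What do the atoms look like at that point? At 54% of the stretch of the path in which the bonds change the electronic energy at B3LYP-D3(BJ)/def2-SVP in the gas phase is 70.3 kcal/mol above the minimum at the reactant end of the path, with C5-H6 at 1.37 Å (bond order 0.45), C9-C4 at 2.13 Å (0.36), H6-N6 at 1.31 Å (0.44), C4-C1 at 2.43 Å (0.29). At 54% of that stretch the path is not yet at its end: the energy there lies 59.4 kcal/mol above the minimum at the product end of the path. The step as a whole has a 10.9 kcal/mol reaction energy in electronic energy between the minima at the two ends of the path at B3LYP-D3(BJ)/def2-SVP in the gas phase.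

How high is the saddle? In the calculation the climb comes out as a barrier of 70.3 kcal/mol in electronic energy above the minimum at the reactant end of the path at B3LYP-D3(BJ)/def2-SVP in the gas phase. Beside it stands a barrier of 79.7 kcal/mol in electronic energy above the minimum at the reactant end of the path at ωB97M-V/def2-TZVP//B3LYP-D3(BJ)/def2-SVP in the gas phase. On the height of the climb, the blind forecast of 43.0 kcal/mol for the barrier in electronic energy above the minimum at the reactant end of the path at B3LYP-D3(BJ)/def2-SVP in the gas phase came out 27.3 kcal/mol too low. Turn now to the place of the saddle: the blind forecast that the transition state would be central holds: judged by how far the bond changes have come, the transition state is central.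

Do the bonds change together or one after the other? Take the two that break. H6-N6 is half changed at 53% of the stretch of the path in which the bonds change; C4-C1 is half changed at 43% of that stretch. At the transition state, H6-N6 is less advanced than C4-C1. The blind forecast that H6-N6 would change before C4-C1 along the path has the numbers leaning against it: they put C4-C1 ahead, though not by enough on every measure for a firm call. One more matter, the shape of the path: the forecast that the path would run in two stages does not hold: along the path the bonds change in one stage.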